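You want the bonds that must be made and broken, atom by atom, and you read them off this reaction: `[N-:7]=[N+:6]=[O:8].CNC(=O)[CH:2]=[CH2:4]>>CNC(=O)[C@@H:2]1[O:8][N:6]=[N:7][CH2:4]1`. The step drawn here, read from left to right, is a 1,3-dipolar cycloaddition of nitrous oxide to an alkene. What are the two partners? On the left stands nitrous oxide, `[N-:7]=[N+:6]=[O:8]`, a chain of three atoms: N6 in the middle carries the formal positive charge, N7 at one end carries the formal negative charge, and O8 sits at the other end. Beside it stands the alkene `[CH2:4]=[CH:2]C(=O)NC`: C4 is a terminal methylene carbon, and C2 bears one hydrogen and the methylamide group, attached through its carbonyl carbon. Which bonds form? O8-C2 forms, and N7-C4 forms. What happens to the old double bonds? C2-C4 drops to a single bond, and O8-N6 drops to a single bond. The product, `CNC(=O)[C@H:2]1[CH2:4][N:7]=[N:6][O:8]1`, has a five-membered ring of C2, O8, N6, N7 and C4, carries no formal charges, and has a stereocentre at C2. Every barrier here is an electronic energy at B3LYP-D3(BJ)/def2-SVP; barriers are heights above the separated molecules; nothing was optimised in a solvent model: the gas-phase geometries are kept, and the energy in such a model is computed on them as they are. This step's barrier stands at 23.3 kcal/mol in a conductor-like polarizable continuum model of acetonitrile and at 21.4 kcal/mol in the SMD (solvation model based on density) continuum model of acetonitrile; that makes a shift of -1.9 kcal/mol. Across the 284 steps counted in this class, a median shift of -1.5 kcal/mol is found, and a span of -1.9 kcal/mol to -1.2 kcal/mol for eight of ten; this step belongs to those counted and lies at the lower edge of that span. For a further step that belongs to this class, to get the barrier in the SMD model of acetonitrile, take 1.5 kcal/mol off the one in the conductor-like model of acetonitrile, plus or minus 0.4 kcal/mol, the span's greatest distance from the median; the margin is as wide as the shift scatters in the class and says nothing of a model's accuracy. Carried out on this step, the rule gives 23.3 kcal/mol less 1.5 kcal/mol, that is 21.8 kcal/mol, beside 21.4 kcal/mol computed in the SMD model of acetonitrile, and that leaves 0.4 kcal/mol, inside the margin; the barrier in the conductor-like model of acetonitrile, left as it is, lies 1.9 kcal/mol from the value computed in the SMD model of acetonitrile.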